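A: How high is the barrier for this ring to swing past its neighbour?

B: Start with the drawing. `CCC(CC)c1cc(C)n2[n:2][c:9]([n:5]([CH2:3]CO)c(c21)=O)-[c:7]1[c:6](cc(OC)c[cH:4]1)[CH3:8]` The moving part is the bond C7-C9, which joins a six-membered aromatic ring carrying a methoxy group opposite C7 to a fused pair of rings, one six-membered and one five-membered. The motion is the passage of two joined aromatic rings through a common plane.

A: What sits around that bond?

B: Around C7-C9, C4 bears a hydrogen, C6 bears a methyl group, N2 is bare and N5 bears a methylene carbon. A carbonyl sits beside N5, and the chain on N5 ends in a hydroxyl group.

A: Which method supplies the energies?

B: OrbMol v2 (a neural network potential) produced energies and structures. The blind forecast came before any of those results.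

B: The forecaster reasoned that the chain on N5 and the methyl on C6 pushed the aryl ring far out of the plane of the fused rings at the start, and that conjugation, even with the para methoxy donor, repaid too little to resist. The unequal neighbours of C9 suggested a twist just short of perpendicular. In the flat form under study, the methyl on C6 faced the lone pair of N2, which seemed cheap and perhaps even gained a weak contact through H8. The main cost was placed where H4 met H3, with the carbonyl buttressing the chain so that it could not bend away. Wider angles at C9 and C7 and some residual twist were taken to relieve part of that strain. The whole looked like a biaryl hindered on a single side, with partial conjugation giving a little back, and the hydroxyl was left as a spectator.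

A: Which form sits at the top?

B: At the top of the barrier C6 faces N2 and C4 faces N5. A second flat form, C6 beside N5, was left out.

A: And the energy?

B: The zero is the first minimum, in gas-phase electronic energy, if nothing else is said. The calculation yields a 14.0 kcal/mol barrier in electronic energy and a barrier of 16.8 kcal/mol in free energy at 298 K, Grimme's treatment of low modes. A single starting conformer lies behind the barrier. For the barrier in electronic energy the guess was 11.0 kcal/mol, 3.0 kcal/mol too low. The end minus the start is 0.6 kcal/mol in electronic energy, too little to call one the lower. The free energy of the step at 298 K comes to 0.7 kcal/mol.

A: And the geometry?

B: The angle between the two ring planes goes from about 80° in the starting form to 12° at the top of the barrier and to about 75° in the final form. The guess of 80° for the twist at the start met the computed value. Where C6 passes N2, H8···N2 closes to 2.43 Å at the top of the barrier. At the top of the barrier, where C4 meets N5, H4···H3 is down to 1.79 Å. The torsion angle C6-C7-C9-N5 is 165° at the top of the barrier. At the top of the barrier C7-C9 reads 1.50 Å; it is 1.49 Å in the starting form and 1.49 Å in the final form. At the top of the barrier the angle C6-C7-C9 comes to 121°; it is 120° in the starting form and 120° in the final form.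

A: What level lies behind those energies?

B: The potential approximates ωB97M-V/def2-TZVPD.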